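Read from the structures in `[CH:3]#[N+:4][O-:5].CN(C)/[CH:8]=[CH:2]/C=O>>CN(C)[C@@H:8]1[O:5][N:4]=[CH:3][C@H:2]1C=O`, the groups on the reacting atoms are one hydrogen on C3, a dimethylamino group and a hydrogen on C8, and a formyl group and a hydrogen on C2. The molecule `[CH:3]#[N+:4][O-:5]` is the parent nitrile oxide: C3 is bonded to N4 and holds its hydrogen as its sole substituent, N4 bears a formal positive charge, and O5 bears a formal negative charge. The molecule `CN(C)/[CH:8]=[CH:2]/C=O` is an alkene with a double bond between C8 and C2. The nitrogen of the dimethylamino group is bonded directly to C8, and the carbonyl carbon of the formyl group is bonded directly to C2, so each alkene carbon carries one of the two groups, and the drawing places them trans across the double bond. The product `CN(C)[C@@H:8]1[O:5][N:4]=[CH:3][C@H:2]1C=O` has the dimethylamino group still on C8 and the formyl group still on C2. It contains a five-membered ring made of C8, O5, N4, C3 and C2, with a double bond between C3 and N4 and with stereocentres drawn at C8 and C2.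

The step drawn here, read from left to right, is a 1,3-dipolar cycloaddition of a nitrile oxide to an alkene.

Two bonds form in the same step. C3-C2 is a new bond that joins the carbon of the nitrile oxide to the alkene carbon bearing the formyl group. O5-C8 is a new bond that joins the oxygen of the nitrile oxide to the alkene carbon bearing the dimethylamino group. No bond is drawn as breaking. C3-N4 drops to a double bond, and C2-C8 drops to a single bond. N4-O5 is drawn as a single bond on both sides of the arrow, while the formal charges on N4 and O5 are absent from the product. The carbonyl group and the dimethylamino nitrogen stand outside the list of changing bonds, and each stays attached to its carbon. At the saddle point, C3, C2, C8, O5 and N4 make up a ring of five reacting atoms, and the carbonyl of the formyl group there is s-trans to the reacting C2-C8 double bond. The drawings of the two ends leave one question open: how far have C3-C2 and O5-C8 come at that saddle point?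

Energies are electronic, at B3LYP-D3(BJ)/def2-SVP in the gas phase, counted from the complex of the two partners; how far a bond has come means the share made of its change in Wiberg bond order between the path's two ends. 18.9 kcal/mol is the barrier, -17.9 kcal/mol the reaction energy. The saddle point in numbers: C3-C2 2.11 Å (bond order 0.34) and O5-C8 2.57 Å (bond order 0.14). On the mean the two forming bonds have come 25% of their way at the saddle point; the 1,461 steps of its class computed alike show a median of 26%, eight of ten between 21% and 31%: this step lies inside that span. Cut in two at their median reaction energy, -34.6 kcal/mol, these steps part so: the more downhill half has its saddle points at a median of 24%, the other half at 29%: in this class the bonds have come less far at the saddle points of the more downhill steps; this step is of the less downhill half. Beside two other classes computed alike, from the most downhill on, each with its median reaction energy and the median of how far the bonds have come at its saddle points: this step's class, 1,461 steps: -34.6 kcal/mol, 26%; a Wolff rearrangement, 90 steps: -23.2 kcal/mol, 40%; a loss of dihydrogen from a five-membered ring (a 1,4-elimination across the ring), 128 steps: +10.1 kcal/mol, 47%. For steps much like this one the more reliable ωB97M-V/def2-TZVP puts the reaction energy about 11 kcal/mol lower than B3LYP-D3(BJ)/def2-SVP does, which would make it about -29 kcal/mol for this step. At ωB97M-V/def2-TZVP the median reaction energy for this step's class would be about -45 kcal/mol in place of -34.6 kcal/mol. At ωB97M-V/def2-TZVP the median reaction energy for the Wolff rearrangement would be about -33 kcal/mol in place of -23.2 kcal/mol.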